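Two new bonds have to be made in `COC(=O)C[C:3]#[N+:5][S-:9].CS[C:4](C)=[CH2:2]>>COC(=O)C[C:3]1=[N:5][S:9][C@@:4](C)(SC)[CH2:2]1`: C3-C2 and S9-C4. In the same step C3-N5 goes from the triple bond drawn on the left to the double bond drawn on the right, and C2-C4 drops to a single bond. Neither partner gives up an atom, and no bond is broken outright.

The step drawn here, read from left to right, is a 1,3-dipolar cycloaddition of a nitrile sulfide to an alkene.

In the nitrile sulfide `COC(=O)C[C:3]#[N+:5][S-:9]`, the reacting atoms are C3, N5 and S9: C3 is triply bonded to N5, which bears a positive formal charge, and N5 is bonded to S9, which bears a negative one. C3 also carries a methylene group, and that group bears a methyl ester. The alkene `[CH2:2]=[C:4](C)SC` offers C2 as an unsubstituted methylene end and C4 as a carbon with a methyl group and a methylthio group. The new bonds pair C3 with C2 and S9 with C4, so the two ends of the unit in the nitrile sulfide are tied to the two carbons of the alkene. The product `COC(=O)C[C:3]1=[N:5][S:9][C@@:4](C)(SC)[CH2:2]1` has a five-membered ring and no formal charges. In it, C4 holds the methyl group and the methylthio group as well as S9 and C2.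

What the structures leave open concerns the path between these two sides, and following it takes energies and bond orders. The level is B3LYP-D3(BJ)/def2-SVP in the gas phase and the energies are given in electronic energy, unless something else is named; a barrier is counted from the complex of the two partners. By bond order is meant the Wiberg bond order in the IAO basis.

Where does the transition state lie? The transition state lies at 23% of the stretch of the path in which the bonds change. How far have the bond changes come at that point? Judged by how far the bond changes have come, the transition state is early. Look at C3 with C2 and at S9 with C4: at 23% of the stretch of the path in which the bonds change the electronic energy at B3LYP-D3(BJ)/def2-SVP in the gas phase is 14.5 kcal/mol above the complex of the two partners, with C3-C2 at 2.14 Å (bond order 0.32), S9-C4 at 3.11 Å (0.17). How high is the barrier? The calculation gives a 14.5 kcal/mol barrier in electronic energy above the complex of the two partners at B3LYP-D3(BJ)/def2-SVP in the gas phase. Beside it stands an 18.3 kcal/mol barrier in electronic energy above the complex of the two partners at ωB97M-V/def2-TZVP//B3LYP-D3(BJ)/def2-SVP in the gas phase.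

In how many stages do the bonds change? Along the path the bonds change in one stage. Do the two new bonds change together or one after the other? Along the path C3-C2 changes before S9-C4. At what share of the stretch does each reach the midpoint of its change? C3-C2 reaches half of its change at 31% of the stretch of the path in which the bonds change, and S9-C4 reaches half of its change at 52% of that stretch.

Then C3 with C2 and S9 with C4 are the atoms to look at again: at 100% of the stretch of the path in which the bonds change the electronic energy at B3LYP-D3(BJ)/def2-SVP in the gas phase is 26.9 kcal/mol below the complex of the two partners, with C3-C2 at 1.52 Å (bond order 0.99), S9-C4 at 2.08 Å (0.84). The point at 100% of that stretch is not the path's end: its energy stands 6.9 kcal/mol above the minimum at the product end of the path. The calculation assigns the step a -33.8 kcal/mol reaction energy in electronic energy between the minima at the two ends of the path at B3LYP-D3(BJ)/def2-SVP in the gas phase. For steps of this kind the more reliable ωB97M-V/def2-TZVP puts the reaction energy about 10 kcal/mol lower than B3LYP-D3(BJ)/def2-SVP does, which would make it about -44 kcal/mol for this step.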